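Start with the groups on the reacting atoms, as drawn in `CC(=O)[N-:2][N+:8](C)=[CH2:9].COC[CH:7]=[CH2:6]>>COC[C@@H:7]1[CH2:9][N:8](C)[N:2](C(C)=O)[CH2:6]1`: N2 carries an acetyl group and the formal negative charge, its neighbour N8 carries a methyl group and the formal positive charge, C9 is a methylene carbon double-bonded to N8, C7 carries the methoxymethyl group and one hydrogen, and C6 is the methylene end of the alkene.

The step drawn here, read from left to right, is a 1,3-dipolar cycloaddition of an azomethine imine to an alkene.

The dipole runs N2, N8, C9, with N2 and C9 as its two ends, and the alkene offers C7 and C6. Two bonds form: C9-C7 joins the methylene end of the dipole to the alkene carbon with the methoxymethyl group, and N2-C6 joins the acylated nitrogen to the methylene end of the alkene. C9-N8 drops to a single bond, and C7-C6 drops to a single bond. The new ring is five-membered and holds two adjacent nitrogens. Both formal charges are gone from the product, and C7 is now a stereocentre bearing the methoxymethyl group.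

On geometries from B3LYP-D3(BJ)/def2-SVP throughout: electronic energies in the gas phase, with barriers from the separated molecules.

From B3LYP/def2-SVP to B3LYP-D3(BJ)/def2-SVP this step's barrier goes from 15.3 kcal/mol to 5.2 kcal/mol: by -10.1 kcal/mol.

In its class, 97 steps computed alike, the same change comes to -9.5 kcal/mol in the median and to between -10.3 kcal/mol and -8.2 kcal/mol in eight of ten: this step lies inside that span.

Add the class's median to a barrier at B3LYP/def2-SVP: in eight of ten or more of these steps the sum lay within 1.3 kcal/mol of the barrier at B3LYP-D3(BJ)/def2-SVP; on a next step of the class allow for as much.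

This step's own barriers, 15.3 kcal/mol at B3LYP/def2-SVP and 5.2 kcal/mol at B3LYP-D3(BJ)/def2-SVP, differ by 10.1 kcal/mol; adding the median gives 5.8 kcal/mol and leaves 0.6 kcal/mol: within the allowance.

This step is itself among the 97 steps counted.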